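Question: for the rearrangement `C[C@H:9]([O:5]O)[C:8](O)=[O:4]>>C[C@H:9]1[O:4][C@@:8]1(O)[O:5]O`, how high is the barrier, how long are the bonds to the migrating oxygen at the saddle point, and where on the path does that saddle point lie?

The forecaster could see the two drawn structures, the list of bonds that change, and the method that would be applied. It could see no energy, no length and no bond order from the calculation. The drawn structures say this much. In the reactant `C[C@H:9]([O:5]O)[C:8](O)=[O:4]` the carbon C9 carries a methyl group, a hydrogen, the hydroperoxy group through O5, and the carboxyl carbon C8. C8 in turn carries a hydroxy group and the doubly bonded oxygen O4. In the product `C[C@H:9]1[O:4][C@@:8]1(O)[O:5]O` the hydroperoxy group stands on C8, and O4 bridges C8 and C9 in a ring of three atoms. To get there, C9-O5 breaks, C8-O5 forms and C9-O4 forms, while C8-O4 drops to a single bond. The reacting atoms C8, C9, O4 and O5 make up a ring of four atoms at the transition state.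

From this the forecaster reasoned toward its guesses. It reasoned that O4 would be a weak nucleophile on an electron-poor carboxyl group. The attack on C9 should then be a poorly aligned displacement through four centres, which the forecaster mistook for one from the front side, although the drawn structures show inversion at C9. The forecaster pictured O5 as a bridge between the two carbons, placed roughly evenly between them, with both of its bonds stretched beyond a normal single bond. The forecaster argued that the product would give up the conjugation of the carboxyl group and take on a small ring, and it concluded that the transition state should look like the product. For the barrier, the forecaster thought that the cost would approach that of breaking a carbon-oxygen single bond with nothing formed in return.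

Now the calculation, beginning with the geometry of the migrating oxygen. The old bond starts from a C9-O5 distance of 1.41 Å at the reactant end of the path, and the optimised saddle point has a C9-O5 distance of 2.27 Å at the transition state. On this breaking bond, the forecast of 2.05 Å for C9-O5 is 0.22 Å shorter than the calculated value. The new bond of the same oxygen is found as a C8-O5 distance of 1.55 Å, on its way to a C8-O5 distance of 1.39 Å at the product end of the path. The blind forecast of 1.95 Å for C8-O5 at the transition state is 0.40 Å longer than the calculated value. The ring closure remains to be placed: the saddle point shows a C9-O4 distance of 2.23 Å, against a C9-O4 distance of 1.47 Å at the product end of the path. The structure is a true saddle point with a single imaginary frequency of 483i cm-1.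

How far has each bond come? A word on the measures is needed here: the charges are IAO charges and the bond orders are of Wiberg's kind, in the IAO basis, at B3LYP-D3(BJ)/def2-SVP. By these measures C9-O5 has made 73% of its change in bond order at the transition state, and C8-O5 has made 68% of its change in bond order. For the closing ring bond, C9-O4 has made 31% of its change in bond order. As to the sequence, along the path C9-O4 lags behind C8-O5, and along the path C9-O5 changes before C9-O4. The carbonyl bond appears as C8-O4 with a bond order of 1.33 at the transition state. Over the whole set, on average the three forming and breaking bonds stand at 57% of their change in bond order. Regarding the place of the saddle point on the path, the blind forecast that the transition state would be late does not hold: the saddle point is central.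

The energy comes last, and its convention must be stated: what follows is electronic energy at ωB97M-V/def2-TZVP on geometries from B3LYP-D3(BJ)/def2-SVP in the gas phase wherever nothing else is named, with each barrier counted from the minimum at the reactant end of the path. The two minima are separated by a reaction energy of 32.7 kcal/mol in electronic energy between the minima at the two ends of the path at ωB97M-V/def2-TZVP//B3LYP-D3(BJ)/def2-SVP in the gas phase. The climb to the saddle point comes out as an 84.2 kcal/mol barrier in electronic energy above the minimum at the reactant end of the path at ωB97M-V/def2-TZVP//B3LYP-D3(BJ)/def2-SVP in the gas phase. Set against that figure, the blind forecast of 68.0 kcal/mol for the barrier in electronic energy above the minimum at the reactant end of the path at ωB97M-V/def2-TZVP//B3LYP-D3(BJ)/def2-SVP in the gas phase lies 16.2 kcal/mol under the calculated value.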